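`C[CH:3]=[C:1]=O.C1COC([CH:2]=[O:4])O1`

Let me look at what sits on the reacting atoms. I begin at the ketene. C1 is the central carbon, double-bonded to its own oxygen and to C3. C3 carries one hydrogen and the group that varies. In `CC=C=O` that group is methyl. In `O=C=CCl` it is chlorine, in `O=C=CBr` bromine, and in `O=C=CF` fluorine. The partner stays the same throughout: `[O:4]=[CH:2]C1OCCO1`. Its aldehyde carbon C2 carries a hydrogen, the oxygen O4 and a ring. That ring has five members, two of them oxygen.

What has to happen? I write it out for the methyl member: `C[CH:3]=[C:1]=O.C1COC([CH:2]=[O:4])O1>>C[C@H:3]1[C:1](=O)[O:4][C@@H:2]1C1OCCO1`. Two bonds form, C3-C2 and C1-O4. C3-C1 drops to a single bond. C2-O4 drops to a single bond. The product `C[C@H:3]1[C:1](=O)[O:4][C@@H:2]1C1OCCO1` holds a four-membered ring, and so do the other three products. C1, C3, C2 and O4 make up that ring. C1 keeps its own oxygen as a carbonyl.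

Now I sort the members. The varying group sits directly on a reacting atom, on C3, the carbon that bonds to C2. The chloro, bromo and fluoro members put a halogen there. The methyl member puts a carbon there. That gives me two groups, three members and one.

What would one expect from the structures alone? The forecaster reasoned that the barrier would depend on how electrophilic C1 was and how well C3 tolerated negative charge. It reasoned that a methyl group would donate density toward the ketene and leave C1 less hungry for the oxygen lone pair. It thought that methyl would offer no stabilization for negative charge on C3. The forecaster expected that the methyl member would have the highest barrier. The forecaster thought that all three halogens would sharpen C1 and lower the energy of the charge on C3. Chlorine and bromine should do this well because they are large and polarizable. Fluorine should help less because its compact lone pairs should repel the charge on the neighbouring carbon. The forecaster judged that chlorine would come out slightly ahead of bromine on its stronger inductive pull. The forecaster expected that the barriers would rise from chloro through bromo and fluoro to methyl.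

Now I need energies. Unless something else is named, an energy here is an electronic energy at ωB97M-V/def2-TZVP on geometries from B3LYP-D3(BJ)/def2-SVP in the gas phase, and a barrier is counted from the separated molecules.

How high is each barrier? The blind forecast that the barriers would rise in the order the chloro member, the bromo member, the fluoro member and the methyl member does not hold: in rising order of the barrier in electronic energy above the separated molecules at ωB97M-V/def2-TZVP//B3LYP-D3(BJ)/def2-SVP in the gas phase: the fluoro member, 10.1 kcal/mol; the bromo member, 15.7 kcal/mol, and the chloro member, 15.9 kcal/mol, about the same; the methyl member, 18.6 kcal/mol. Across the four I note a range of 8.5 kcal/mol between the lowest and the highest value of the barrier in electronic energy above the separated molecules at ωB97M-V/def2-TZVP//B3LYP-D3(BJ)/def2-SVP in the gas phase in the series.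

Which quantity do I try first? I take the energy of the whole reaction. In rising order of the reaction energy in electronic energy between the separate, relaxed molecules of the two sides at ωB97M-V/def2-TZVP//B3LYP-D3(BJ)/def2-SVP in the gas phase: the fluoro member, -50.4 kcal/mol; the chloro member, -42.7 kcal/mol, and the bromo member, -42.2 kcal/mol, about the same; the methyl member, -40.3 kcal/mol.

Does the reaction energy go along with the barrier here?

Among the four members, in every pair that differs in both, the lower barrier in electronic energy above the separated molecules at ωB97M-V/def2-TZVP//B3LYP-D3(BJ)/def2-SVP in the gas phase goes with the lower reaction energy between the separate, relaxed molecules of the two sides.

Now I turn to the geometry of the transition state. I begin with the new carbon-carbon contact. In rising order of the length of C3-C2 at the transition state: the methyl member, 2.17 Å, and the bromo member, 2.20 Å, about the same; the chloro member, 2.29 Å; the fluoro member, 2.35 Å.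

And the C3-C2 distance at the transition state, does it go along with the barrier?

Among the four members, in every pair that differs in both, the lower barrier in electronic energy above the separated molecules at ωB97M-V/def2-TZVP//B3LYP-D3(BJ)/def2-SVP in the gas phase goes with the longer C3-C2 distance at the transition state; in one further pair the barrier differs though that distance does not.

The carbon-oxygen contact comes next. The calculation has C1-O4 at 1.94 Å at the transition state of the methyl member and C1-O4 at 1.90 Å at the transition state of the bromo member. For the remaining pair it has C1-O4 at 1.85 Å at the transition state of the chloro member and C1-O4 at 1.88 Å at the transition state of the fluoro member.

Lengths are one gauge and bond orders are another, and by bond order is meant the Wiberg bond order in the IAO basis, at B3LYP-D3(BJ)/def2-SVP. I start with the methyl member. C3-C2 has made 36% of its change in bond order at the transition state of the methyl member, and C1-O4 has made 31% of its change in bond order. C3-C2 and C1-O4 are about equally far along at the transition state of the methyl member. I set the fluoro member beside it. C3-C2 has made 26% of its change in bond order at the transition state of the fluoro member, and C1-O4 has made 34% of its change in bond order. One question remains: where on the path does the saddle point sit? In the calculation, the transition state is early in all four members.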